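`O=[N+]([O-])c1ccc([N:2]=[N+:8]=[N-:1])cc1.NC(=O)[CH:3]=[CH2:6]`

Two new bonds have to be made here: N2-C6 and N1-C3. In `[N-:1]=[N+:8]=[N:2]c1ccc([N+](=O)[O-])cc1`, N2 is the azide nitrogen carrying the aryl ring and N1 is the terminal nitrogen. In `[CH2:6]=[CH:3]C(N)=O`, C6 is the methylene end of the alkene and C3 carries the amide group. Nothing breaks outright: as drawn, N2-N8 drops to a single bond and C6-C3 drops to a single bond. The product `NC(=O)[C@H:3]1[CH2:6][N:2](c2ccc([N+](=O)[O-])cc2)[N:8]=[N:1]1` holds a ring of five atoms: C3, N1, N8, N2 and C6.

Anyone planning this reaction has two plain questions. How high is the barrier on the way to that ring, and how much energy does the whole reaction release? A third comes straight behind them: how far does each answer move when the level of theory changes?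

The saddle point, where the reacting atoms form a ring of five atoms, and the minima on both sides were optimised at B3LYP-D3(BJ)/def2-SVP. Every other level in this account is a single point on those geometries. What follows is electronic energy at B3LYP-D3(BJ)/def2-SVP in the gas phase wherever nothing else is named, with each barrier counted from the separated molecules. For the step in hand, the calculation finds a barrier in electronic energy above the separated molecules at B3LYP-D3(BJ)/def2-SVP in the gas phase that comes to 9.7 kcal/mol. The overall reaction carries a -32.5 kcal/mol reaction energy in electronic energy between the separate, relaxed molecules of the two sides at B3LYP-D3(BJ)/def2-SVP in the gas phase.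

Take B3LYP/6-31G(d) next, applied to those same structures. With it, the step has a barrier in electronic energy above the separated molecules at B3LYP/6-31G(d)//B3LYP-D3(BJ)/def2-SVP in the gas phase that comes to 15.1 kcal/mol. In electronic energy in the gas phase, the change from B3LYP-D3(BJ)/def2-SVP to B3LYP/6-31G(d)//B3LYP-D3(BJ)/def2-SVP raises the barrier, counted from the separated molecules, by 5.4 kcal/mol. For the overall reaction, this single point comes with a -27.5 kcal/mol reaction energy in electronic energy between the separate, relaxed molecules of the two sides at B3LYP/6-31G(d)//B3LYP-D3(BJ)/def2-SVP in the gas phase.

That leaves the third level, again a single point on those structures. Here the step has a barrier in electronic energy above the separated molecules at PBE0-D3(BJ)/def2-SVP//B3LYP-D3(BJ)/def2-SVP in the gas phase that comes to 9.5 kcal/mol. In electronic energy in the gas phase, the change from B3LYP-D3(BJ)/def2-SVP to PBE0-D3(BJ)/def2-SVP//B3LYP-D3(BJ)/def2-SVP moves the barrier, counted from the separated molecules, by 0.2 kcal/mol, which counts as about the same. The overall reaction now comes with a -40.8 kcal/mol reaction energy in electronic energy between the separate, relaxed molecules of the two sides at PBE0-D3(BJ)/def2-SVP//B3LYP-D3(BJ)/def2-SVP in the gas phase.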